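`C[n:6]1[n:9][c:1](-c2ccc(Cl)cc2)[o:3][c:2]1=O`

Which bonds change between which atoms in this step, and what barrier does it carry? A methyl group sits on N6 and a phenyl group carrying chlorine para to C1 sits on C1 in the reactant `C[n:6]1[n:9][c:1](-c2ccc(Cl)cc2)[o:3][c:2]1=O`, while a carbonyl oxygen sits on C2, which lies next to both N6 and O3. The reaction as drawn is `C[n:6]1[n:9][c:1](-c2ccc(Cl)cc2)[o:3][c:2]1=O>>C[N-:6][N+:9]#[C:1]c1ccc(Cl)cc1.O=[C:2]=[O:3]`. The step drawn here, read from left to right, is a loss of carbon dioxide from a 1,3,4-oxadiazol-2(3H)-one to a nitrile imine.

The reactant holds two rings: a six-membered carbon ring and a five-membered ring with three heteroatoms. Round the heterocycle the atoms run N6, N9, C1, O3, C2 and back to N6. N9 and O3 carry no group of their own, and each has two neighbours. N6, C1 and C2 have three neighbours each: N6 has the methyl carbon, N9 and C2; C1 has the aryl carbon, N9 and O3; C2 has N6, O3 and the carbonyl oxygen.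

Two ring bonds break. C1-O3 breaks between the carbon bearing the aryl group and the ring oxygen. N6-C2 breaks between the nitrogen bearing the methyl group and the carbonyl carbon. These two breaks divide the heterocycle into two fragments, one holding C2 and O3, the other holding C1, N9 and N6. In the carbon dioxide, `O=[C:2]=[O:3]`, C2-O3 rises to a double bond. In `C[N-:6][N+:9]#[C:1]c1ccc(Cl)cc1`, C1-N9 is drawn as a triple bond, N9 bears a formal positive charge, and N6, still joined to N9 and to the methyl group, bears a formal negative charge.

Both barriers are electronic energies in the gas phase, counted from the reactant at its lowest located minimum, on geometries from B3LYP-D3(BJ)/def2-SVP. At B3LYP-D3(BJ)/def2-SVP this step's barrier is 55.0 kcal/mol, at ωB97M-V/def2-TZVP 61.2 kcal/mol: a move by +6.2 kcal/mol. Over 83 steps of the class, computed alike, that change has a median of +5.6 kcal/mol; its middle eight tenths run from +5.0 kcal/mol to +6.7 kcal/mol: this step lies inside that span. For a next step of this class computed alike: add the class's median to the barrier at B3LYP-D3(BJ)/def2-SVP and allow for 1.1 kcal/mol: in eight of ten or more of these steps the sum lay that near the barrier at ωB97M-V/def2-TZVP. For this step too the sum came within the allowance: 60.6 kcal/mol, 0.6 kcal/mol from its barrier at ωB97M-V/def2-TZVP; with nothing added the two barriers lie 6.2 kcal/mol apart; this step is one of the 83 steps counted.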